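`CO/[CH:9]=[CH:2]\[CH:5]=[CH2:7].C[C:1]#[C:3]C#N>>CO[C@H:9]1[CH:2]=[CH:5][CH2:7][C:3](C#N)=[C:1]1C`

`Cl/[CH:9]=[CH:2]\[CH:5]=[CH2:7].C[C:1]#[C:3]C#N>>C[C:1]1=[C:3](C#N)[CH2:7][CH:5]=[CH:2][C@@H:9]1Cl`

Each of the two reactions drawn here, read from left to right, is a Diels-Alder reaction with an alkyne as the dienophile.

Same in both: the alkyne, with a methyl group on C1, a cyano group on C3, and the triple bond C3-C1 between them. Also the same: the four-carbon diene chain, with double bonds C2-C9 and C7-C5 joined by the single bond C5-C2, and C7 as a bare methylene end. Two bonds form in both reactions, C7-C3 and C9-C1, and these close the ring. No bond breaks as drawn. C2-C9 and C7-C5 each drops to a single bond, C5-C2 rises to a double bond, and C3-C1 goes from triple to double.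

The one group that changes sits on C9: the methoxy member has a methoxy group there, bonded through its oxygen, and the chloro member has a chlorine atom. C9 is a diene end and gains the new bond C9-C1, which puts the changed group directly on a reacting atom.

Each product is a six-membered ring, a cyclohexadiene with its double bonds at C5-C2 and C3-C1. C7 is now a ring methylene between C5 and C3. C1 still carries its methyl group and C3 its cyano group. C9 carries a hydrogen plus the methoxy group in the methoxy member's product, and a hydrogen plus the chlorine in the chloro member's.

Every barrier below is computed at B3LYP-D3(BJ)/def2-SVP in the gas phase; either member's barrier starts from the separated molecules; the geometries come from B3LYP-D3(BJ)/def2-SVP for both kinds of energy, the harmonic frequencies from the same level; at 1.0 kcal/mol or less a gap counts as too close to call; for the free energies every molecule counts as an ideal gas at 1 atm and 298.15 K; the free energy, unlike the electronic energy, counts that two separate molecules give up free motion to reach one saddle point.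

The methoxy member comes to a barrier of 20.1 kcal/mol in electronic energy, the chloro member to one of 23.1 kcal/mol; the gap is 3.0 kcal/mol, and the lower barrier is the methoxy member's.

In free energy the calculation gives 34.7 kcal/mol for the methoxy member and 36.6 kcal/mol for the chloro member; the gap is 1.9 kcal/mol, and the lower barrier is the methoxy member's.

With the change of the kind of energy the methoxy member's barrier moves by +14.6 kcal/mol and the chloro member's by +13.5 kcal/mol; the chloro member's barrier less the methoxy member's makes a gap of +3.0 kcal/mol before the change and of +1.9 kcal/mol after, a move of 1.1 kcal/mol.

Among 215 counted pairs that 239 reactions of the class form, a barrier's move has a median size of 12.5 kcal/mol, a gap's move one of 0.4 kcal/mol, and eight of ten gaps move by no more than 0.7 kcal/mol; the order that is called in electronic energy, in 138 pairs, stands in free energy in 126, is turned round in none and is too close to call in 12; the class's count takes in this pair too.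

As for a further pair of this class, what the gap is in electronic energy serves as the estimate in free energy, and eight of ten stay within 0.7 kcal/mol of that; a single barrier is another matter: its median move, 12.5 kcal/mol, is at least twice the gap's, 0.4 kcal/mol; how true the harmonic treatment is lies outside these numbers.

This pair's gap moves by 1.1 kcal/mol, beyond the allowance of 0.7 kcal/mol; the pair's order holds: the methoxy member has the lower barrier in electronic energy and in free energy.

How often such an estimate holds was counted on some computed cases of the class; for further cases it may hold less often.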